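In `C[C:6](=[O:5])[C:9](c1ccncc1)=[C:4]=[O:3].CO[C:7]#[CH:1]>>CO[c:7]1[o:5][c:6](C)[c:9](-c2ccncc2)[c:4](=[O:3])[cH:1]1`, the bonds to make are O5-C7 and C4-C1, and no bond has to be broken outright. Every other change is a shift of bond order along the atoms between those two new bonds.

Take the ketene first, `C[C:6](=[O:5])[C:9](=[C:4]=[O:3])c1ccncc1`. C6 carries a methyl group and is double-bonded to the oxygen O5. C9 carries a six-membered ring with one nitrogen and is double-bonded to C4, the ketene carbon, which holds O3. Read along the molecule, O5, C6, C9 and C4 form a chain of four atoms with an oxygen at one end and the ketene carbon at the other.

The second reactant, `[CH:1]#[C:7]OC`, is a terminal alkyne. C1 carries the hydrogen and C7 carries the methoxy group. These two atoms bridge the ends of the chain, with O5 bonding to the methoxy-bearing C7 and C4 bonding to the hydrogen-bearing C1.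

Now the bookkeeping on the way to `CO[c:7]1[cH:1][c:4](=[O:3])[c:9](-c2ccncc2)[c:6](C)[o:5]1`. O5-C6 drops to a single bond, C6-C9 rises to a double bond, and C9-C4 drops to a single bond. C7-C1 starts as a triple bond and ends as a double bond. O3 remains on C4 as the carbonyl oxygen of the product. The new ring as drawn has six members, five carbons and one oxygen. The nitrogen ring on C9 has no part in any bond that changes.

How high is the pass on the way to that ring?

Energies are electronic, at B3LYP-D3(BJ)/def2-SVP; the barrier is counted from the complex of the two partners; each number in a solvent rests on single points at the gas-phase geometries and is set against the gas phase; 0.5 kcal/mol or less counts as about the same. The calculation gives this step a barrier of 12.7 kcal/mol in the gas phase. Both sides of the arrow keep the methyl group on C6 and the methoxy group on C7. With the conductor-like model, acetonitrile leaves the barrier unchanged to the tenth of a kcal/mol; toluene leaves it unchanged to the tenth of a kcal/mol: both count as about the same as in the gas phase. With SMD, acetonitrile raises the barrier by 0.2 kcal/mol; toluene lowers it by 0.1 kcal/mol: both count as about the same as in the gas phase. For each solvent the two continuum models, the conductor-like one and SMD, give barriers within 0.5 kcal/mol of each other. Charges are IAO charges. The labelled atoms are, as drawn, O3, C4, C9, C6 and O5 of the ketene and C7 and C1 of the alkyne: at them O5-C7 and C4-C1 form, and the bond order changes in C6-C9, O5-C6, C9-C4, C7-C1 and C4-O3. Signs aside, the labelled atoms bear about as much charge at the transition state as at the reactant end of the path. Take 100 steps computed alike whose labelled atoms bear about as much charge, signs aside, at the transition state: acetonitrile in the conductor-like model lowers the barrier in 46 of them, leaves it about the same in 36 and raises it in 18; this step is among the 36 with about the same barrier; in SMD acetonitrile leaves this step's barrier about the same.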